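The forecaster could see two drawn molecules, the product, the list of bonds that change, and the method to be used. It could see no energy, no distance and no charge. Here is the reaction with its labels: `CC(=O)[N-:5][N+:9](C)=[CH2:4].O=[N+]([O-])[CH:2]=[CH2:6]>>CC(=O)[N:5]1[N:9](C)[CH2:4][C@H:2]([N+](=O)[O-])[CH2:6]1`. To fix the names, partner A is `[CH2:4]=[N+:9](C)[N-:5]C(C)=O`, which bears C4, N5 and N9, and partner B is `[CH2:6]=[CH:2][N+](=O)[O-]`, which bears C2 and C6.

What the drawings show is plain enough. In partner A the carbon C4 is a methylene end, double-bonded to N9, which carries a methyl group and a formal positive charge. Next to N9 sits N5, with a formal negative charge and an acetyl group. In partner B the carbon C2 carries the nitro group and C6 is the unsubstituted methylene end of the double bond. The product is a ring of five atoms, and closing it takes two new bonds. C4-C2 forms. N5-C6 forms. In the product drawing C4-N9 drops to a single bond, and C2-C6 drops to a single bond as well.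

From this the forecaster reasoned that the nitro group would leave the alkene short of electrons. It reasoned that the main interaction should run from the filled orbital of partner A into the empty orbital of partner B. The forecaster thought that the biggest share of that empty orbital would lie on C6. It judged N5 to be the end of partner A that should attack most readily, even with the acetyl group attached. With so good a pairing at one end, the forecaster expected the two new bonds to be unequal at the saddle point. N5-C6 was expected to be the short contact, and C4-C2 was expected to be the long one. The forecaster argued that the nitro-bearing carbon should hold the C4-C2 contact back. For the energy, the forecaster reasoned that such a well-paired couple should need only a low climb out of the complex, and that the attraction inside the complex would add somewhat to that climb. The forecaster concluded that a low climb and a long C4-C2 contact should go with an early transition state.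

Now to the computed path, which has the endo shape, and the path runs in one stage. The geometry comes first. On the carbon-carbon side, the optimised saddle point has C4-C2 at 2.46 Å at the transition state. On that distance, the forecast of 2.62 Å for C4-C2 was 0.16 Å too long. On the nitrogen side, the same structure has N5-C6 at 2.06 Å. The forecast of 2.05 Å for N5-C6 was 0.01 Å too short, which counts as a hit. For scale, the finished ring has C4-C2 at 1.54 Å at the product end of the path and N5-C6 at 1.47 Å.

The next question is how much bonding those distances carry. A word on the bookkeeping: the bond orders are of Wiberg's kind, in the IAO basis and the charges are IAO charges, at B3LYP-D3(BJ)/def2-SVP. Between the two new contacts, the bond order of C4-C2 at the transition state, 0.21, is smaller than that of N5-C6, 0.40. The two old double bonds have already responded, with a C4-N9 bond order of 1.51 at the transition state and a C2-C6 bond order of 1.49. Electrons have moved between the molecules too: partner A has given up 0.20 e of charge at the transition state. The orbital energies of the separate molecules give the direction of that flow, because the gap from the HOMO of partner B to the LUMO of partner A at B3LYP-D3(BJ)/def2-SVP, 6.5 eV, is larger than the gap from the HOMO of partner A to the LUMO of partner B at B3LYP-D3(BJ)/def2-SVP, 3.3 eV.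

How far along the way does all this put the saddle point? Counted against the finished bonds, on average the two forming bonds stand at 27% of their change in bond order at the transition state. Regarding the position on the path, the blind forecast that the transition state would be early holds: this is an early transition state.

That leaves the energies, and the convention needs stating once: what follows is electronic energy at ωB97M-V/def2-TZVP on geometries from B3LYP-D3(BJ)/def2-SVP in the gas phase wherever nothing else is named, with each barrier counted from the complex of the two partners. Ring closure comes with a -43.1 kcal/mol reaction energy in electronic energy between the minima at the two ends of the path at ωB97M-V/def2-TZVP//B3LYP-D3(BJ)/def2-SVP in the gas phase. The climb to the saddle point comes out as a barrier of 5.3 kcal/mol in electronic energy above the complex of the two partners at ωB97M-V/def2-TZVP//B3LYP-D3(BJ)/def2-SVP in the gas phase. For this last item, the blind forecast of 9.0 kcal/mol for the barrier in electronic energy above the complex of the two partners at ωB97M-V/def2-TZVP//B3LYP-D3(BJ)/def2-SVP in the gas phase was 3.7 kcal/mol too high.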